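Student: Which bonds change in this step, and what stands on the atoms that react?

Tutor: Start from the drawing, `C[C:8]1(C)[C:9](=O)[O:7][C@H:5]1C(F)(F)F>>C[C:8](C)=[CH:5]C(F)(F)F.O=[C:9]=[O:7]`: C8 carries two methyl groups and no hydrogen, while C5 carries a trifluoromethyl group and one hydrogen. The step drawn here, read from left to right, is a loss of carbon dioxide from a beta-lactone ([2+2] cycloreversion to an alkene). The reactant is a neutral molecule with a four-membered ring in which C8 is bonded to C9, C9 to O7, O7 to C5 and C5 to C8. C9 is the carbonyl carbon: besides its two ring bonds it has a double bond to an unlabelled oxygen. C5 is the one stereocentre drawn, and the alkene has none. The two bonds that break, C8-C9 and C5-O7, lie opposite each other in the ring, and the ring splits into two pairs of atoms, C8 with C5 and O7 with C9. C8-C5 rises to a double bond, and the alkene is the product that holds it. O7-C9 rises to a double bond, and with the carbonyl oxygen on C9 this gives carbon dioxide, whose carbon is C9.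

A solvent model enters by single points alone, on the geometries optimised in the gas phase; each barrier stands above the reactant at its lowest located minimum; one level serves throughout, B3LYP-D3(BJ)/def2-SVP, and the energies are electronic. From the gas phase to a conductor-like polarizable continuum model of acetonitrile this step's barrier goes from 44.1 kcal/mol to 43.6 kcal/mol, a shift of -0.5 kcal/mol with the change of medium. Across the 172 steps counted in this class, the barrier shifts by a median of -4.1 kcal/mol, in eight of ten steps by -6.8 kcal/mol to -0.6 kcal/mol; this step, itself counted, lies above that span. Where a further step of this class comes in, the barrier in the gas phase less 4.1 kcal/mol serves as the estimate of the one in the conductor-like model of acetonitrile; the margin on that is 3.5 kcal/mol (so far does the span reach from its median); the margin speaks of the shift alone and leaves open whether the continuum model is right; the margin of this class is larger than half of its median shift (3.5 kcal/mol against 4.1 kcal/mol): in eight of ten counted steps the barrier shifts the same way, by -6.8 kcal/mol at one end and -0.6 kcal/mol at the other. This step's barrier by the rule is 44.1 kcal/mol less 4.1 kcal/mol, which is 40.0 kcal/mol, while the conductor-like model of acetonitrile gives 43.6 kcal/mol; the gap, 3.6 kcal/mol, lies outside the margin; without the 4.1 kcal/mol of the rule the gap is 0.5 kcal/mol, the smaller of the two: here the 4.1 kcal/mol takes the estimate further off.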